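`COC[C@@:2]1(F)[CH:5]=[CH:8][C:3]1=O`

Look at C2 and its neighbours. C2 carries a fluorine atom and a methoxymethyl group, it is a stereocentre as drawn, and it is bonded to the carbonyl carbon C3 on one side and to the alkene carbon C5 on the other. Here is the reaction as drawn: `COC[C@@:2]1(F)[CH:5]=[CH:8][C:3]1=O>>COC/[C:2](F)=[CH:5]\[CH:8]=[C:3]=O`. As drawn, from left to right, this step is an electrocyclic ring opening of a cyclobutenone to a vinylketene.

What is the reactant? It is a neutral molecule with one four-membered ring, and that ring holds a ketone group and one carbon-carbon double bond. Go round the ring with me: C2, then C5, then C8, then C3, and back to C2. C5 and C8 each carry one hydrogen and share the double bond. C3 carries the carbonyl oxygen and no hydrogen.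

Which bond goes? C3-C2 breaks, the single bond between the carbonyl carbon and the carbon that bears the fluorine. It is the one bond that breaks, and no bond forms between atoms that were apart. What becomes of the other ring bonds? C3-C8 rises to a double bond. C5-C2 rises to a double bond. C8-C5 drops to a single bond. The methoxymethyl group keeps all its own bonds.

And what do you have in the product? You have an open chain. C3 now bears two double bonds, one to oxygen and one to C8, and that is the ketene end. C2 now bears the fluorine, the methoxymethyl group and a double bond to C5, drawn with the methoxymethyl group cis to C8.

Gas phase, electronic energies, barriers from the reactant at its lowest located minimum; the geometries come from B3LYP-D3(BJ)/def2-SVP. At B3LYP/def2-SVP this step's barrier is 26.0 kcal/mol, at B3LYP-D3(BJ)/def2-SVP 24.5 kcal/mol: a move by -1.5 kcal/mol. Its class, 578 steps computed alike, has a median of -0.5 kcal/mol for that change, with eight of ten from -1.3 kcal/mol to +0.1 kcal/mol: this step lies under the lower end of that span. The class's median move, -0.5 kcal/mol, is small: what counts on a next step of this class computed alike is the allowance: the barrier at B3LYP/def2-SVP with the median added came within 0.8 kcal/mol of the barrier at B3LYP-D3(BJ)/def2-SVP in eight of ten or more of these steps. On this step itself 26.0 kcal/mol with the median added gives 25.5 kcal/mol, 1.0 kcal/mol from the 24.5 kcal/mol at B3LYP-D3(BJ)/def2-SVP: outside that allowance.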